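The bonds to be made in `[CH:1]#[N+:6][CH2-:3].C[C:9](C)=[CH:5]C#N>>C[C:9]1(C)[CH:1]=[N:6][CH2:3][C@@H:5]1C#N` are C1-C9 and C3-C5, and C9-C5 drops to a single bond. The step drawn here, read from left to right, is a 1,3-dipolar cycloaddition of a nitrile ylide to an alkene.

What does each molecule bring to these bonds? In the nitrile ylide `[CH:1]#[N+:6][CH2-:3]`, C1 bears one hydrogen and a triple bond to N6, which carries the formal positive charge. C3 is a methylene end with the formal negative charge. In the alkene `C[C:9](C)=[CH:5]C#N`, C9 bears two methyl groups, and C5 bears one hydrogen and the cyano group.

What is new in the product? A ring of five atoms has closed, with a carbon-nitrogen double bond between C1 and N6 and no formal charge left. C9 now holds its two methyl groups between C1 and C5, and C5 is a stereocentre bearing the cyano group.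

Geometries from B3LYP-D3(BJ)/def2-SVP; on them electronic energies in the gas phase, barriers from the separated molecules. This step's barrier reads 10.5 kcal/mol at B3LYP/def2-SVP and 3.1 kcal/mol at B3LYP-D3(BJ)/def2-SVP, a move by -7.4 kcal/mol. Its class, 105 steps computed alike, has a median of -7.1 kcal/mol for that change, with eight of ten from -8.1 kcal/mol to -6.3 kcal/mol: this step lies inside that span. The rule to carry over to a next step of this class computed alike: barrier at B3LYP/def2-SVP plus the class's median gives the barrier at B3LYP-D3(BJ)/def2-SVP, within 1.0 kcal/mol for eight of ten or more of the steps counted. Taken as it is, this step's barrier at B3LYP/def2-SVP misses the one at B3LYP-D3(BJ)/def2-SVP by 7.4 kcal/mol; the class's median added gives a sum of 3.4 kcal/mol, 0.3 kcal/mol away: within the allowance. The 105 steps counted include this step.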